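Let us put both partners on the board and read them as drawn. The first is `CC(=O)[N-:6][N+:5](C)=[CH2:2]`. Its methylene end is C2, doubly bonded to N5, which carries a methyl group and the formal positive charge. Next to N5 sits N6 with the formal negative charge, and N6 bears an acetyl group. The second partner is `C[C:1]#[C:3]CO`, an alkyne with a methyl group on C1 and a hydroxymethyl group on C3. The product is `CC(=O)[N:6]1[N:5](C)[CH2:2][C:3](CO)=[C:1]1C`, a five-membered ring holding two nitrogen atoms and three carbon atoms.

Now the bonds. C2-C3 forms, which joins the methylene carbon to the alkyne carbon with the hydroxymethyl group. N6-C1 forms, which joins the acylated nitrogen to the alkyne carbon with the methyl group. C2-N5 drops to a single bond, and the triple bond between the alkyne carbons is drawn as a double bond in the ring. The formal charges on the two nitrogen atoms are gone in the product.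

What do we want to know? Where on the path does the transition state lie? How high is it? Where do the two new bonds stand at each end of the stretch in which the bonds change? Does the path run through one stage or through several?

We need two conventions on the board. For the bonds, by bond order is meant the Wiberg bond order in the IAO basis, by charge the IAO charge. For the energies, the level is B3LYP-D3(BJ)/def2-SVP in the gas phase and the energies are given in electronic energy, unless something else is named; a barrier is counted from the complex of the two partners.

We start at the reactant end and look at the two gaps that have to close, between the methylene carbon and its alkyne carbon, and between the acylated nitrogen and its alkyne carbon. In the calculation, at 3% of the stretch of the path in which the bonds change the electronic energy at B3LYP-D3(BJ)/def2-SVP in the gas phase is 17.9 kcal/mol above the complex of the two partners, with C2-C3 at 2.67 Å (bond order 0.06), N6-C1 at 2.71 Å (0.05).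

Next we walk on to the top. As for its place, the transition state lies at 34% of the stretch of the path in which the bonds change. There at 34% of the stretch of the path in which the bonds change the electronic energy at B3LYP-D3(BJ)/def2-SVP in the gas phase is 22.8 kcal/mol above the complex of the two partners, with C2-C3 at 2.17 Å (bond order 0.32), N6-C1 at 2.43 Å (0.21). On the character of this saddle point, judged by how far the bond changes have come, the transition state is early. The climb comes out as a 22.8 kcal/mol barrier in electronic energy above the complex of the two partners at B3LYP-D3(BJ)/def2-SVP in the gas phase. A single-point energy on the same geometries yields a 22.3 kcal/mol barrier in electronic energy above the complex of the two partners at ωB97M-V/def2-TZVP//B3LYP-D3(BJ)/def2-SVP in the gas phase.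

Past the top we ask how each new bond progresses. For the carbon-carbon bond, C2-C3 reaches half of its change at 43% of the stretch of the path in which the bonds change. For the nitrogen-carbon bond, N6-C1 reaches half of its change at 62% of that stretch. On the number of stages, the path has a single stage.

What is left is the product end, where we look at the same two contacts again, now as ring bonds, and at the energy beside them. Computed there, at 98% of the stretch of the path in which the bonds change the electronic energy at B3LYP-D3(BJ)/def2-SVP in the gas phase is 24.2 kcal/mol below the complex of the two partners, with C2-C3 at 1.53 Å (bond order 0.97), N6-C1 at 1.55 Å (0.97).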